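Starting from `F[C@@H:5]1[CH2:3][C:8](c2ccccc2)=[N:7]1`, how high is the barrier to each of the two ring-opened imines, the E-imine and the Z-imine, and what do the transition states show about the gap between them?

The reactant is a ring of four atoms, three carbons and one nitrogen. C5 carries a fluorine atom and a hydrogen atom, and it is bonded to N7 and C3. C3 is a methylene group lying between C5 and C8. C8 carries the phenyl group and stands in a double bond to N7. The bond that must go is C3-C5. Fluorine stands on one of its ends, C5, and the phenyl group stands on C8, the neighbour of its other end, C3.

The bond changes are the same on both paths. C3-C5 breaks. C3-C8 rises to a double bond. N7-C5 rises to a double bond. C8-N7 drops to a single bond. In each product the four atoms form an open chain running from C3 through C8 and N7 to C5. C3 has become a methylene end on C8, and the phenyl group stays on C8.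

The two paths therefore differ by name, and the name comes from the product. The E-imine path is `F[C@@H:5]1[CH2:3][C:8](c2ccccc2)=[N:7]1>>F/[CH:5]=[N:7]/[C:8](c1ccccc1)=[CH2:3]`, and the Z-imine path is `F[C@@H:5]1[CH2:3][C:8](c2ccccc2)=[N:7]1>>F/[CH:5]=[N:7]\[C:8](c1ccccc1)=[CH2:3]`. In the E-imine, `[CH2:3]=[C:8](/[N:7]=[CH:5]/F)c1ccccc1`, fluorine and C8 stand on opposite sides of the double bond N7-C5. In the Z-imine, `C=C(/N=C\F)c1ccccc1`, they stand on the same side.

Three questions are open. How far does each product lie in energy from the ring? How high is each barrier? And do the two transition states differ in their place along the path, or in the charges on the two carbons of the breaking bond, C3 and C5?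

From here on, unless something else is named, an energy here is an electronic energy at ωB97M-V/def2-TZVP on geometries from B3LYP-D3(BJ)/def2-SVP in the gas phase, and a barrier is counted from the reactant at its lowest located minimum.

Take the products. The calculation finds a reaction energy on the E-imine path of -2.3 kcal/mol in electronic energy between the separate, relaxed molecules of the two sides at ωB97M-V/def2-TZVP//B3LYP-D3(BJ)/def2-SVP in the gas phase. Beside it stands a reaction energy on the Z-imine path of -0.9 kcal/mol in electronic energy between the separate, relaxed molecules of the two sides at ωB97M-V/def2-TZVP//B3LYP-D3(BJ)/def2-SVP in the gas phase.

Now the climb from the ring. Both paths start at `F[C@@H]1CC(c2ccccc2)=N1`, and each passes through its own transition state. Going from the E-imine path to the Z-imine path raises the barrier in electronic energy above the reactant at its lowest located minimum at ωB97M-V/def2-TZVP//B3LYP-D3(BJ)/def2-SVP in the gas phase by 13.7 kcal/mol, from 30.6 kcal/mol to 44.3 kcal/mol. With these two barriers in place, the E-imine path is favoured over the Z-imine path, of the paths computed.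

Next come the transition states themselves, where by bond order is meant the Wiberg bond order in the IAO basis, by charge the IAO charge, at B3LYP-D3(BJ)/def2-SVP. For the place along the path, the transition state is central in both paths. For the two carbons of the breaking bond, the two paths are about the same in the charge on C3 and the charge on C5, all at the transition state.

One question remains: how far does the gap hang on the method behind the energy? For the method that supplied the geometries, the barrier in electronic energy above the reactant at its lowest located minimum at B3LYP-D3(BJ)/def2-SVP in the gas phase on the E-imine path, 27.6 kcal/mol, is lower than that on the Z-imine path, 41.0 kcal/mol.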